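I start with the drawing, atom by atom: `CC(C)[C:9](=[CH2:8])[N-:4][N+:5]#[C:2]c1ccccc1>>CC(C)[C:9]1=[N:4][N:5]=[C:2](c2ccccc2)[CH2:8]1`. C2 carries the phenyl ring. C9 carries the isopropyl group and, through its double bond, the methylene end C8. Between them runs a chain of two nitrogens: N4 bears the formal negative charge, N5 bears the formal positive charge, and N5 is tied to C2 by a triple bond. So the two carbon ends of the chain are C2 and C8, and these are the atoms that must meet. C2-C8 forms, and it is the one new bond as drawn. N4-C9 rises to a double bond. C9-C8 drops to a single bond. C2-N5 is drawn triple on the left and double on the right. The product holds a five-membered ring. As drawn, from left to right, this step is a 1,5-electrocyclisation of an N-vinyl nitrile imine.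

Now I put my questions down. How high is the barrier of this step? What number do I get for that same saddle point when I change the kind of energy I count? Where does the step end up? I take them in turn.

Energies are given in electronic energy at ωB97M-V/def2-TZVP//B3LYP-D3(BJ)/def2-SVP in the gas phase, unless something else is named, and a barrier is counted from the reactant at its lowest located minimum. I begin with the bare electronic energy, and here the calculation finds a barrier in electronic energy above the reactant at its lowest located minimum at ωB97M-V/def2-TZVP//B3LYP-D3(BJ)/def2-SVP in the gas phase that comes to 13.5 kcal/mol. Zero-point energy comes next, and with it the step has a barrier in electronic energy with zero-point energy above the reactant at its lowest located minimum at ωB97M-V/def2-TZVP//B3LYP-D3(BJ)/def2-SVP in the gas phase that comes to 12.9 kcal/mol. Enthalpy is my next stop, where I note a barrier in enthalpy above the reactant at its lowest located minimum at ωB97M-V/def2-TZVP//B3LYP-D3(BJ)/def2-SVP in the gas phase that comes to 12.3 kcal/mol. Free energy comes after that. With harmonic vibrations the step carries a barrier in free energy (harmonic, 1 atm) above the reactant at its lowest located minimum at ωB97M-V/def2-TZVP//B3LYP-D3(BJ)/def2-SVP in the gas phase that comes to 14.1 kcal/mol.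

The treatment of low modes after Grimme gives each vibration an entropy between that of a harmonic oscillator and that of a free rotor, the softer the vibration the closer to the rotor, while zero-point energy and enthalpy stay harmonic. Counted that way, the saddle point stands at a barrier in free energy (low modes after Grimme, 1 atm) above the reactant at its lowest located minimum at ωB97M-V/def2-TZVP//B3LYP-D3(BJ)/def2-SVP in the gas phase that comes to 13.7 kcal/mol.

One thing remains to vary: the standard state. I switch it and write down a barrier in free energy (harmonic, 1 M) above the reactant at its lowest located minimum at ωB97M-V/def2-TZVP//B3LYP-D3(BJ)/def2-SVP in the gas phase that comes to 14.1 kcal/mol for the harmonic count. The low modes after Grimme give a barrier in free energy (low modes after Grimme, 1 M) above the reactant at its lowest located minimum at ωB97M-V/def2-TZVP//B3LYP-D3(BJ)/def2-SVP in the gas phase that comes to 13.7 kcal/mol.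

I commit those to my notes and turn to the other end of the path. The path shows a reaction energy of -39.9 kcal/mol in electronic energy between the minima at the two ends of the path at B3LYP-D3(BJ)/def2-SVP in the gas phase. The step ends with a reaction energy of -51.3 kcal/mol in electronic energy between the minima at the two ends of the path at ωB97M-V/def2-TZVP//B3LYP-D3(BJ)/def2-SVP in the gas phase.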